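The problem as it is set: `C=[C:4](C#N)[C:6](=[O:9])[NH:2]O>>[O+:9]#[C-:6].C=[C:4](C#N)[NH:2]O`. How high is the barrier above the reactant, and what are the lengths of N2-C4, C6-C4 and N2-C6 at the transition state?

The saddle point and the energies are the RGD1 data set's: electronic energies at B3LYP-D3/TZVP in the gas phase, each side as the set optimised it, each molecule on its own. The set assigned the saddle point to this reaction with a trained classifier and reports no path followed from it at a DFT level. Bond orders (Wiberg, IAO basis) and IAO charges are ours, at B3LYP-D3(BJ)/def2-SVP on the set's geometries.

I read the structures. In the reactant `C=[C:4](C#N)[C:6](=[O:9])[NH:2]O` the carbon C6 is bonded to C4, to N2 and to O9. N2 also bears a hydroxyl group. C4 also bears a methylene end and a cyano group. The products are `[O+:9]#[C-:6]` and `C=[C:4](C#N)[NH:2]O`. So C6-C4 breaks, N2-C6 breaks, and N2-C4 forms. C6 keeps O9 alone. The three reacting atoms N2, C4 and C6 make a ring of three at the saddle point.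

How high? The forecaster reasoned that the amide-type stabilisation between nitrogen and carbonyl must be given up. It reasoned that a strong carbon-carbon bond is broken as well. The forecaster thought that the cyano group would help nitrogen to bond at C4, but that the conjugation of the reactant should be lost. It expected no real assistance from the hydroxyl group.

I commit to the energy now. The calculation gives a barrier of 93.8 kcal/mol above the reactant. On the barrier: the blind forecast of 68.0 kcal/mol for the barrier came out 25.8 kcal/mol too low. For the two sides the calculation gives a reaction energy of 20.3 kcal/mol. For the way back it gives a reverse barrier above the separate products that comes to 73.5 kcal/mol.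

Where does the nitrogen sit in the ring? The forecaster pictured a bridging nitrogen that should stand closer to the carbon it leaves than to the one it joins. It reasoned that C6-C4 would already be considerably stretched and that C6 would already be acquiring the character of the departing small molecule.

For the ring the calculation gives 1.78 Å for N2-C4 and 1.97 Å for C6-C4 and 1.53 Å for N2-C6 at the transition state. On the forming bond: the forecast of 1.95 Å for N2-C4 came out 0.17 Å too long. On the breaking bond to nitrogen: the forecast of 1.75 Å for N2-C6 came out 0.22 Å too long.

How do the two bonds to C6 stand in bond order? In the calculation the bond order of N2-C6 at the transition state, 0.91, is larger than that of C6-C4, 0.42. On the two bonds at C4: C6-C4 and N2-C4 are about equally far along at the transition state.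

In short: a barrier of 93.8 kcal/mol above the reactant at B3LYP-D3/TZVP; N2-C4 at 1.78 Å and C6-C4 at 1.97 Å and N2-C6 at 1.53 Å at the transition state.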